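`CC(=O)[N-:9]/[N+:1](C)=[N:6]/C.COC[CH:4]=[CH2:3]`

Trust nothing that cannot be pointed at, so start with the drawing. N9 carries an acetyl group and a formal negative charge. Next to it sits N1, the middle atom of the nitrogen chain, with a methyl group and a formal positive charge. N6, at the other end of the chain, carries a methyl group too and is joined to N1 by a double bond as drawn. On the alkene, C4 bears the methoxymethyl group and C3 is the unsubstituted methylene end; neither carries a formal charge. The reaction as drawn is `CC(=O)[N-:9]/[N+:1](C)=[N:6]/C.COC[CH:4]=[CH2:3]>>COC[C@H:4]1[N:9](C(C)=O)[N:1](C)[N:6](C)[CH2:3]1`. The step drawn here, read from left to right, is a 1,3-dipolar cycloaddition of an azimine to an alkene.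

Read the arrow atom by atom. Two bonds form, N6-C3 and N9-C4. N6, with its methyl group, bonds to the methylene end, and N9, with its acetyl group, bonds to the carbon that holds the methoxymethyl group. N6-N1 drops to a single bond, and C3-C4 drops to a single bond. The methyl groups stay on N1 and N6, the acetyl group stays on N9, and the methoxymethyl group stays on C4. The product as drawn is a five-membered ring of three nitrogens and two carbons, with no formal charges left.

All of that is bookkeeping. The drawing gives no height for a barrier, no place for the transition state and no distance for either new bond, and those are what need checking. Two conventions come in here. Barriers are counted from the complex of the two partners; unless something else is named they are given in electronic energy, in the gas phase, at B3LYP-D3(BJ)/def2-SVP. The bond orders are of Wiberg's kind, in the IAO basis and the charges are IAO charges.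

With those terms fixed, where on the path does the transition state lie? The transition state lies at 54% of the stretch of the path in which the bonds change, and judged by how far the bond changes have come, the transition state is central. Look at the atoms themselves: how long are N6-C3 and N9-C4 at that place, and what bond orders do they carry? 54% into the stretch of the path in which the bonds change, the electronic energy at B3LYP-D3(BJ)/def2-SVP in the gas phase stands at 15.3 kcal/mol above the complex of the two partners; N6-C3 is 2.04 Å long (bond order 0.45), N9-C4 is 2.15 Å long (0.35).

What does the climb to that place cost? The calculation gives a 15.3 kcal/mol barrier in electronic energy above the complex of the two partners at B3LYP-D3(BJ)/def2-SVP in the gas phase. On the same geometry, the climb comes out as a 21.3 kcal/mol barrier in electronic energy above the complex of the two partners at ωB97M-V/def2-TZVP//B3LYP-D3(BJ)/def2-SVP in the gas phase. The path runs in one stage.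

What then of N6-C3 and N9-C4 where the stretch of bond change closes: how long are they, and with what bond orders? 100% into the stretch of the path in which the bonds change, the electronic energy at B3LYP-D3(BJ)/def2-SVP in the gas phase stands at 17.7 kcal/mol below the complex of the two partners; N6-C3 is 1.50 Å long (bond order 0.97), N9-C4 is 1.61 Å long (0.89). Careful: the point at 100% of that stretch is not the path's end: its energy stands 10.6 kcal/mol above the minimum at the product end of the path. The step carries a reaction energy of -28.3 kcal/mol in electronic energy between the minima at the two ends of the path at B3LYP-D3(BJ)/def2-SVP in the gas phase.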